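Which groups sit on the reacting atoms in `N[C@@H:1]([NH:7]O)[CH2:5][OH:4]>>N[C@H:1]([OH:4])[CH2:5][NH:7]O`? C1 bears an amino group and one hydrogen, and C5 next to it is a methylene carbon. N7, bonded to C1, carries a hydroxy group and one hydrogen. O4, bonded to C5, is the oxygen of a hydroxy group and carries one hydrogen. The reactant is a chain of two carbons with three nitrogen or oxygen groups: two of them on C1 and one on C5.

The steps of one class all share one pattern of changing bonds between the same elements; in this step a carbon-nitrogen bond forms, a carbon-oxygen bond forms, a carbon-nitrogen bond breaks and a carbon-oxygen bond breaks; the members are steps that start from one molecule, taken from two public data sets and computed anew. Of a structure only the changing bonds, and which of them have an atom in common, decide on membership; 10 non-hydrogen atoms is the largest member's size.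

Which bonds change between these labelled atoms? C1-N7 breaks and C5-O4 breaks, while C5-N7 forms and C1-O4 forms.

How do these four atoms stand at the saddle point? There, C1, N7, C5 and O4 form a ring of four atoms.

What is new in the product `N[C@H:1]([OH:4])[CH2:5][NH:7]O`? The new bonds are C1-O4 and C5-N7: C1 now bears a hydroxy group beside its amino group, and C5 bears the nitrogen with its own hydroxy group.

The geometries come from B3LYP-D3(BJ)/def2-SVP; the barriers, electronic energies in the gas phase, count from the minimum at the reactant end of the path.

This step's barrier reads 94.8 kcal/mol at M06-2X/def2-TZVP and 91.2 kcal/mol at ωB97M-V/def2-TZVP, a move by -3.6 kcal/mol. In its class, 107 steps computed alike, the same change comes to -2.1 kcal/mol in the median and to between -3.6 kcal/mol and -0.8 kcal/mol in eight of ten: this step lies at the lower edge of that span. Take the barrier at M06-2X/def2-TZVP of a next step computed alike and add the median of its class; the barrier at ωB97M-V/def2-TZVP should lie within 1.5 kcal/mol of that: it held in eight of ten or more of these steps. If nothing is added, this step's barrier at M06-2X/def2-TZVP is 3.6 kcal/mol off the one at ωB97M-V/def2-TZVP; once the median is added the distance is 1.5 kcal/mol (the sum: 92.7 kcal/mol): within the allowance. The 107 steps counted include this step.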